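Student: Here is a step, `[H]/N=[C:2](/C)[N@H+:1](O)[O-:7]>>[H]/N=[C:2](/C)[O:7][NH:1]O`: which bonds does it change, and how much does its barrier depend on the kind of calculation?

Tutor: The bond to be made is C2-O7, and the bond to be broken is N1-C2. The class of this step gathers steps that start from one molecule, drawn from a public data set and recomputed alike, in each of which, as here, a carbon-oxygen bond forms and a carbon-nitrogen bond breaks. Membership goes by the changing bonds and by which of them share an atom, not by what else the molecule bears; the largest member has 10 non-hydrogen atoms.

Start with the reactant. It is one neutral molecule, drawn with separated formal charges: N1 carries the plus, and O7, whose one bond runs to N1, carries the minus. Beside O7 and C2, N1 bears a hydrogen and a hydroxyl group, which gives it four neighbours. C2 bears a methyl group and a double bond to an imine nitrogen, and that nitrogen carries one hydrogen. At the saddle point, C2, N1 and O7 form a ring of three atoms. In the product, O7 links C2 to N1 and the formal charges are gone. C2 now bears O7 beside its methyl group and its imine nitrogen. N1 is a neutral nitrogen with its hydrogen, its hydroxyl group and O7 as neighbours, and O7 is a neutral oxygen with two single bonds.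

Counted from the minimum at the reactant end of the path: electronic energies, gas phase, geometries from B3LYP-D3(BJ)/def2-SVP throughout. From B3LYP/def2-SVP to B3LYP-D3(BJ)/def2-SVP this step's barrier goes from 29.7 kcal/mol to 30.1 kcal/mol: by +0.4 kcal/mol. In its class, 145 steps computed alike, the same change comes to +0.8 kcal/mol in the median and to between +0.2 kcal/mol and +1.2 kcal/mol in eight of ten: this step lies inside that span. Add the class's median to a barrier at B3LYP/def2-SVP: in eight of ten or more of these steps the sum lay within 0.6 kcal/mol of the barrier at B3LYP-D3(BJ)/def2-SVP; on a next step of the class allow for as much. With nothing added this step's barriers at B3LYP/def2-SVP and at B3LYP-D3(BJ)/def2-SVP lie 0.4 kcal/mol apart; once the median is added the distance is 0.4 kcal/mol (the sum: 30.5 kcal/mol): within the allowance. The 145 steps counted include this step.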